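`Clc1cccc([N:6]=[N+:3]=[N-:2])c1.COC[C:7]#[CH:5]`

Student: Which bonds have to change when this azide meets this alkyne, and how high is the barrier on the way?

Tutor: The bonds to be made are N6-C5 and N2-C7, and no bond has to break, as you can read from the reaction as drawn: `Clc1cccc([N:6]=[N+:3]=[N-:2])c1.COC[C:7]#[CH:5]>>COC[c:7]1[n:2][n:3][n:6](-c2cccc(Cl)c2)[cH:5]1`. Take the azide: N6 carries the chlorophenyl ring, N2 is the terminal nitrogen, and N3 stands between them with a formal positive charge, while N2 carries the formal negative charge. Take the alkyne next: C5 is the terminal carbon with its hydrogen, and C7 is the inner carbon, which carries the methoxymethyl group. So each end of the azide is joined to one carbon of the alkyne: N6 to C5, N2 to C7. C5 and C7 remain bonded to each other, and N3 remains bonded to N2. The ring of the product has five atoms, three nitrogens and two carbons. The chlorophenyl ring stays on N6 and the methoxymethyl group stays on C7.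

As drawn, from left to right, this step is a 1,3-dipolar cycloaddition of an azide to an alkyne.

Now we need two conventions before we can walk along the path. The setting, unless another is named: electronic energy, B3LYP-D3(BJ)/def2-SVP, the gas phase, with a barrier measured from the complex of the two partners. The bond orders are of Wiberg's kind, in the IAO basis.

With those two in hand, keep your eye on four atoms, N6 and C5 as one pair, N2 and C7 as the other: the point at 2% of the stretch of the path in which the bonds change has an electronic energy at B3LYP-D3(BJ)/def2-SVP in the gas phase of 12.1 kcal/mol above the complex of the two partners, with 2.47 Å for N6-C5 (bond order 0.07), 2.54 Å for N2-C7 (0.07).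

Where does the transition state lie? 31% of the stretch of the path in which the bonds change lies before the transition state. And how high does it stand? The calculation gives a barrier that comes to 17.8 kcal/mol above the complex of the two partners, in electronic energy at B3LYP-D3(BJ)/def2-SVP in the gas phase. Beside it stands a barrier that comes to 22.3 kcal/mol above the complex of the two partners, in electronic energy at ωB97M-V/def2-TZVP//B3LYP-D3(BJ)/def2-SVP in the gas phase.

How far have N6-C5 and N2-C7 come at the transition state? At the transition state the two forming bonds stand, on average, at 22% of their change in bond order; under 40% counts as early and over 60% as late, so it is early; the per cent of the stretch measures something else, the place on the way. The path has a single stage.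

Now go back to the same four atoms, N6 with C5 and N2 with C7: the point at 96% of the stretch of the path in which the bonds change has an electronic energy at B3LYP-D3(BJ)/def2-SVP in the gas phase of 41.4 kcal/mol below the complex of the two partners, with 1.49 Å for N6-C5 (bond order 1.13), 1.40 Å for N2-C7 (1.24). The path goes on beyond the point at 96% of that stretch: the energy there is still 26.0 kcal/mol above the minimum at the product end of the path. For the whole step there is a reaction energy that comes to -67.4 kcal/mol between the minima at the two ends of the path, in electronic energy at B3LYP-D3(BJ)/def2-SVP in the gas phase.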